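`C[CH2:3][OH:9].COc1cccc([C:1](C(F)F)=[O:8])c1`

I start on the left side. C3 carries a methyl group, O9, H3 and one further hydrogen, and O9 carries H9. C1 is a carbonyl carbon, double-bonded to O8. It has a difluoromethyl group on one side and a phenyl ring on the other. That ring has a methoxy group meta to C1. I write the step down: `C[CH2:3][OH:9].COc1cccc([C:1](C(F)F)=[O:8])c1>>C[CH:3]=[O:9].COc1cccc([C@H:1](C(F)F)[OH:8])c1`.

The step drawn here, read from left to right, is an uncatalysed transfer of two hydrogens from an alcohol to a carbonyl group.

Now I read the changes off the drawing. H3-C1 forms and H9-O8 forms, while H3-C3 breaks and O9-H9 breaks. C3-O9 rises to a double bond and C1-O8 drops to a single bond.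

The forecaster reasoned that the difluoromethyl group would pull electron density out of the carbonyl. It expected C1 to be a good hydride acceptor. It reasoned that a neutral transfer with no metal or acid would still be hard. It pictured a charge-separated transition state with two hydrogens in flight at once. It expected a barrier a bit below that of a plain ketone. The forecaster judged that turning a primary alcohol into an aldehyde would roughly balance turning a ketone into a secondary alcohol. It expected the difluoromethyl ketone to tip that balance toward the products.

How high is the climb? I settle my convention before any number.

Unless the sentence names something else, read every energy as electronic energy at ωB97M-V/def2-TZVP on geometries from B3LYP-D3(BJ)/def2-SVP in the gas phase and every barrier as measured from the separated molecules.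

The saddle point sits at a barrier of 27.7 kcal/mol above the separated molecules, in electronic energy at ωB97M-V/def2-TZVP//B3LYP-D3(BJ)/def2-SVP in the gas phase. The blind forecast of 40.0 kcal/mol for the barrier in electronic energy above the separated molecules at ωB97M-V/def2-TZVP//B3LYP-D3(BJ)/def2-SVP in the gas phase turned out 12.3 kcal/mol too high.

Where do I count from? The two partners can stand apart, or they can meet first. From their meeting point I get a barrier of 35.8 kcal/mol above the complex of the two partners, in electronic energy at ωB97M-V/def2-TZVP//B3LYP-D3(BJ)/def2-SVP in the gas phase. Counted from the complex of the two partners the barrier in electronic energy at B3LYP-D3(BJ)/def2-SVP in the gas phase is 13.0 kcal/mol higher than counted from the separated molecules. The depth of the complex is no sharp number here: in a double-zeta basis close partners borrow each other's basis functions, and that lowers both the complex and the transition state by a few kcal/mol against the separated molecules.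

Next I keep the geometries and change the method. Level after level on the same structures (the saddle point and the minima on both sides, from B3LYP-D3(BJ)/def2-SVP), the barrier in electronic energy above the separated molecules in the gas phase reads 18.8 kcal/mol at B3LYP-D3(BJ)/def2-SVP, 25.3 kcal/mol at M06-2X/6-31G(d), 16.2 kcal/mol at PBE0-D3(BJ)/def2-SVP, 22.0 kcal/mol at ωB97X-D/def2-SVP and 27.7 kcal/mol at ωB97M-V/def2-TZVP. I take the shifts one at a time. One functional comes first: going from B3LYP-D3(BJ)/def2-SVP to M06-2X/6-31G(d)//B3LYP-D3(BJ)/def2-SVP, in electronic energy in the gas phase, raises the barrier, counted from the separated molecules, by 6.5 kcal/mol. A second one follows: going from B3LYP-D3(BJ)/def2-SVP to ωB97X-D/def2-SVP//B3LYP-D3(BJ)/def2-SVP, in electronic energy in the gas phase, raises the barrier, counted from the separated molecules, by 3.2 kcal/mol. Then the opposite sign: going from B3LYP-D3(BJ)/def2-SVP to PBE0-D3(BJ)/def2-SVP//B3LYP-D3(BJ)/def2-SVP, in electronic energy in the gas phase, lowers the barrier, counted from the separated molecules, by 2.6 kcal/mol.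

Last I put a continuum around the molecules. Going from the gas phase to a conductor-like polarizable continuum model of acetonitrile at B3LYP-D3(BJ)/def2-SVP, in electronic energy, raises the barrier, counted from the separated molecules, by 1.8 kcal/mol, and going from the gas phase to a conductor-like polarizable continuum model of toluene at B3LYP-D3(BJ)/def2-SVP, in electronic energy, raises the barrier, counted from the separated molecules, by 1.1 kcal/mol. Then the other pair: going from the gas phase to the SMD (solvation model based on density) continuum model of acetonitrile at B3LYP-D3(BJ)/def2-SVP, in electronic energy, moves the barrier, counted from the separated molecules, by 1.0 kcal/mol: the two values count as about the same, while going from the gas phase to the SMD (solvation model based on density) continuum model of toluene at B3LYP-D3(BJ)/def2-SVP, in electronic energy, moves the barrier, counted from the separated molecules, by 0.9 kcal/mol: the two values count as about the same.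

Where does the step lead? The step has a reaction energy that comes to -3.2 kcal/mol between the minima at the two ends of the path, in electronic energy at ωB97M-V/def2-TZVP//B3LYP-D3(BJ)/def2-SVP in the gas phase. It shows a reaction energy that comes to 0.1 kcal/mol between the minima at the two ends of the path, in electronic energy at B3LYP-D3(BJ)/def2-SVP in the gas phase. It also carries a reaction energy that comes to -2.3 kcal/mol between the separate, relaxed molecules of the two sides, in electronic energy at ωB97M-V/def2-TZVP//B3LYP-D3(BJ)/def2-SVP in the gas phase. The blind forecast of -4.0 kcal/mol for the reaction energy in electronic energy between the separate, relaxed molecules of the two sides at ωB97M-V/def2-TZVP//B3LYP-D3(BJ)/def2-SVP in the gas phase turned out 1.7 kcal/mol too low, which counts as a hit.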